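Notes to self, starting at the reactant end of the path, where every bond is still as drawn on the left: `C/[N:8]=[C:7](\C(F)(F)F)[O:3][c:5]1ccc(C=O)cc1>>C[N:8]([C:7](C(F)(F)F)=[O:3])[c:5]1ccc(C=O)cc1`. The step drawn here, read from left to right, is a Chapman rearrangement.

Take the left-hand molecule atom by atom. C7 is the centre of the open chain. It has a double bond to N8, a single bond to O3, and a trifluoromethyl group. N8 has one other substituent, a methyl group. O3 is the link between the chain and the ring: one single bond goes to C7, the other to C5. C5 is a carbon of a benzene ring, and the ring carries a formyl group on the carbon para to C5. The two ring carbons next to C5 each bear a hydrogen and nothing else.

Now the right-hand molecule, read the same way. N8 has three single bonds, to its methyl group, to C7 and to C5. C7 has a double bond to O3 and keeps its trifluoromethyl group. O3 is bonded to C7 alone, as a carbonyl oxygen. The product is an amide, with the trifluoroacetyl group and the formyl-bearing aryl ring both on N8. The methyl group stays on N8 throughout.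

Bookkeeping for the step, going left to right. C5-N8 forms. C5-O3 breaks. O3-C7 rises to a double bond. C7-N8 drops to a single bond. These four bonds all lie among the same four atoms: C5, O3, C7 and N8. The aryl ring moves as a unit, attached through C5, from O3 over to N8. The skeleton around C7 stays in place, and the double bond of that centre swaps partners, from N8 to O3.

One molecule goes in and one comes out, and the atoms on both sides are the same, which makes the two structures isomers. The trifluoromethyl group, the methyl group and the formyl group keep all their own bonds. At the reacting atoms, then, the groups to keep in mind are these: trifluoromethyl on C7, methyl on N8, and the para formyl group on the ring that holds C5.

At B3LYP-D3(BJ)/def2-SVP in the gas phase: electronic energies, counted from the minimum at the reactant end of the path; a bond's progress is the share made of its change in Wiberg bond order between the path's two ends. 40.9 kcal/mol is the barrier, -18.6 kcal/mol the reaction energy. At the saddle point C5-N8 measures 1.84 Å (bond order 0.50) and C5-O3 measures 1.71 Å (bond order 0.56). On the mean the two forming and breaking bonds have come 46% of their way at the saddle point; the 111 steps of its class computed alike show a median of 46%, eight of ten between 45% and 47%: this step lies at that median. Up to a reaction energy of -18.7 kcal/mol, their median, these steps make up the more downhill half, with saddle points at a median of 46%; the other half at 46%: within a point of each other: in this class the two halves do not part; this step is of the less downhill half. Its class beside two others computed alike, in the order of their median reaction energies; each gives that median and the median of how far the bonds have come at the saddle points: a 1,3-dipolar cycloaddition of a nitrile ylide to an alkyne, 47 steps: -91.4 kcal/mol, 16%; this step's class, 111 steps: -18.7 kcal/mol, 46%; a loss of dinitrogen from a 2,5-disubstituted tetrazole to a nitrile imine, 215 steps: +18.9 kcal/mol, 68%. On a next step of this step's class allow for one point to either side of the class's median: eight of ten or more of its steps lie within that.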